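The groups at the reacting atoms can be read off the drawn reaction `CC(=O)[N-:3]/[N+:5](C)=[N:1]/C.CC(=O)O[CH:7]=[CH2:9]>>CC(=O)O[C@H:7]1[N:3](C(C)=O)[N:5](C)[N:1](C)[CH2:9]1`: an acetyl group sits on N3, methyl groups sit on N5 and N1, and an acetoxy group sits on C7, whose neighbour C9 bears two hydrogens and no other substituent. The step drawn here, read from left to right, is a 1,3-dipolar cycloaddition of an azimine to an alkene. The azimine `CC(=O)[N-:3]/[N+:5](C)=[N:1]/C` is an open chain of three nitrogens. N3 carries the formal negative charge and is singly bonded to the central N5, which carries the formal positive charge and is doubly bonded to N1. The carbonyl carbon of the acetyl group is attached directly to N3, and N1 is the end of the chain that bears a methyl group. The alkene `CC(=O)O[CH:7]=[CH2:9]` is vinyl acetate: C7 and C9 are joined by the double bond, C7 bears one hydrogen and the ester oxygen of the acetoxy group, and C9 is the methylene end. Each end of the azimine meets one end of the alkene, so two bonds form. N1-C9 forms between the methyl-bearing end of the chain and the methylene end, and N3-C7 forms between the acetyl-bearing end of the chain and the acetoxy-bearing carbon. N1-N5 drops to a single bond, and C9-C7 drops to a single bond. The two carbonyl groups stand unchanged on both sides of the reaction. The product `CC(=O)O[C@@H:7]1[CH2:9][N:1](C)[N:5](C)[N:3]1C(C)=O` holds a saturated five-membered ring of three nitrogens and two carbons, carries no formal charges, and has a stereocentre at C7, which now bears N3, C9, the acetoxy group and a hydrogen. Counted from the separated molecules: electronic energies, gas phase, geometries from B3LYP-D3(BJ)/def2-SVP throughout. The path computed for this step runs through the endo saddle point. +7.9 kcal/mol: by so much this step's barrier moves from B3LYP-D3(BJ)/def2-SVP, 6.1 kcal/mol, to B3LYP-D3(BJ)/def2-TZVP, 14.0 kcal/mol. For that change the class's median is +6.4 kcal/mol over 154 steps computed alike; eight of ten lie between +4.5 kcal/mol and +7.8 kcal/mol; this step lies over the upper end of that span. The barrier at B3LYP-D3(BJ)/def2-SVP with the class's median added came within 1.9 kcal/mol of the barrier at B3LYP-D3(BJ)/def2-TZVP in eight of ten or more of these steps: allow for as much on a next step of the class. For this step too the sum came within the allowance: 12.5 kcal/mol, 1.5 kcal/mol from its barrier at B3LYP-D3(BJ)/def2-TZVP.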